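`N[C:5](N)=[NH+:8][CH-:7]N.C[CH2:3]C`

I start where the forecaster started. The forecaster pictured a carbanion carbon reaching into an alkane carbon-hydrogen bond in one motion. It reasoned that C7 would attack C3 while H3 would leave as a hydride toward C5. The forecaster thought the secondary carbon-hydrogen bond should be strong and unpolarized. It reasoned that the two amino groups on C5 would feed electron density into that carbon, so that C5 should be a poor acceptor for a hydride. The forecaster argued that the two methyl groups on C3 could help somewhat by steadying positive character there. From these points the forecaster expected the climb to be costly even though the step as a whole should release energy. On the geometry, the forecaster reasoned that bond making and bond breaking should be coupled. It expected C3-H3 to be stretched and C5-H3 to be still the longer of the two contacts to H3. The forecaster judged that the transition state would be central.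

Now I go through the structures myself. I need names for the two molecules: partner A is `N[CH-:7][NH+:8]=[C:5](N)N`, which bears C5, C7 and N8, and partner B is `C[CH2:3]C`, which bears C3 and H3. In partner A the drawn formal charges are a minus on C7 and a plus on N8. N8 sits between C7 and C5. C5 carries two amino groups, C7 carries one. In partner B, C3 is the middle carbon, with two methyl groups and H3.

What must change? C7-C3 forms. C5-H3 forms. C3-H3 breaks. The product is `C[CH:3](C)[CH:7](N)[NH:8][CH:5](N)N`, neutral as drawn. The reacting atoms C7, N8, C5, H3 and C3 make a ring of five at the transition state.

I take the hydrogen transfer as my opening question. How long is the breaking bond at the saddle point? The reference is C3-H3 measuring 1.10 Å at the reactant end of the path. The optimised saddle point has C3-H3 measuring 1.48 Å at the transition state. On this length, the forecast of 1.35 Å for C3-H3 was 0.13 Å too short, which counts as a hit.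

Next, the other side of H3. The calculation finds C5-H3 measuring 1.34 Å. The forecast of 1.45 Å for C5-H3 was 0.11 Å too long, which counts as a hit. Still, the guess that C5-H3 would be the longer contact to H3 does not hold: it is shorter than C3-H3. For scale, the finished bond is C5-H3 measuring 1.11 Å at the product end of the path.

Now the carbon-carbon contact. Where is it at the saddle point? The geometry shows C7-C3 measuring 2.81 Å at the transition state, against C7-C3 measuring 1.56 Å at the product end of the path.

Lengths are one view. I want bond orders too, and I fix their meaning: charges are IAO charges and bond orders are Wiberg bond orders in the IAO basis, at B3LYP-D3(BJ)/def2-SVP. For the two forming bonds, the bond order of C7-C3 at the transition state, 0.21, is smaller than that of C5-H3, 0.50. Counted as progress, C5-H3 stands at 55% of its change in bond order at the transition state, and C3-H3 stands at 54% of its change in bond order. For the carbon-carbon bond, C7-C3 stands at 22% of its change in bond order. As for the sequence, along the path C7-C3 lags behind C5-H3, and along the path C5-H3 and C3-H3 change together. The path has a single stage.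

Which way does charge move between the molecules? In the computed saddle point partner A has given up 0.23 e of charge at the transition state. On C3 I set two values side by side: a charge of -0.21 e on C3 at the reactant end of the path and a charge of -0.32 e on C3 at the transition state. C3 becomes more negative, so the forecaster's guess of positive character there does not hold.

Where along the path does the saddle point sit? I take the mean: on average the three forming and breaking bonds stand at 44% of their change in bond order. Regarding the position, the blind forecast that the transition state would be central holds: the transition state is central.

Now energies. I state the convention once: unless something else is named, an energy here is an electronic energy at ωB97M-V/def2-TZVP on geometries from B3LYP-D3(BJ)/def2-SVP in the gas phase, and a barrier is counted from the complex of the two partners. What does it cost to bend each molecule into shape? Here the electronic distortion energy of partner B at B3LYP-D3(BJ)/def2-SVP in the gas phase, 35.2 kcal/mol, is larger than that of partner A, 20.3 kcal/mol. Set against that stands an electronic interaction energy of -31.8 kcal/mol between the two distorted partners at the transition state at B3LYP-D3(BJ)/def2-SVP in the gas phase. The end of the path comes with a -50.7 kcal/mol reaction energy in electronic energy between the minima at the two ends of the path at ωB97M-V/def2-TZVP//B3LYP-D3(BJ)/def2-SVP in the gas phase.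

How high is the climb? The computed path has a 30.5 kcal/mol barrier in electronic energy above the complex of the two partners at ωB97M-V/def2-TZVP//B3LYP-D3(BJ)/def2-SVP in the gas phase. For the height, the blind forecast of 44.0 kcal/mol for the barrier in electronic energy above the complex of the two partners at ωB97M-V/def2-TZVP//B3LYP-D3(BJ)/def2-SVP in the gas phase was 13.5 kcal/mol too high.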